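The first thought on seeing the structures would go to the tertiary carbon that carries sulfur. The step is drawn as `C[C:1](C)(/[CH:3]=[CH:2]/c1cccc(Cl)c1)[S:8][C:4]#[N:5]>>C[C:1](C)=[CH:3][C@H:2](c1cccc(Cl)c1)[N:5]=[C:4]=[S:8]`. As drawn, from left to right, this step is a [3,3]-sigmatropic rearrangement of an allylic cyanate or thiocyanate to an isocyanate or isothiocyanate. Read from the drawing, C1 bears two methyl groups and is bonded to S8 and to C3, while C3 is double-bonded to C2, the carbon that carries the chlorophenyl ring. S8 is joined to the cyano carbon C4. On the product side N5 stands on C2, C4 has double bonds to N5 and to S8, and C1 and C3 are double-bonded. So N5-C2 forms, S8-C1 breaks, C1-C3 rises to a double bond and C3-C2 drops to a single bond. The reacting atoms S8, C1, C3, C2, N5 and C4 form a ring of six atoms at the transition state.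

The forecaster reasoned that S8-C1 should already be weak and long at this tertiary carbon. It expected the break to be eased by tertiary allylic cation character building up at C1 and by the trisubstituted alkene that would form. The forecaster thought that the chlorophenyl ring should stabilise partial positive charge at the benzylic C2, and that this would lower the cost of the incipient bond to nitrogen. The isothiocyanate linkage was thought to be intrinsically more stable than the thiocyanate, so the step should be clearly exothermic. The forecaster inferred its barrier from these three features: a weak bond to break, a stabilised cationic part and a downhill reaction. The forecaster argued that an exothermic step with a very weak breaking bond should have its transition state on the reactant side. It pictured a dissociative geometry in which S8-C1 would be stretched while N5-C2 would stay long, and it concluded that the position would be early. The forecaster guessed a length for each of these two bonds.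

For the calculation, here the level is ωB97M-V/def2-TZVP//B3LYP-D3(BJ)/def2-SVP in the gas phase, energies are told in electronic energy and a barrier is measured from the minimum at the reactant end of the path, save where something else is named. Two shifts with a continuum medium come ahead of the barrier itself. Going from the gas phase to the SMD (solvation model based on density) continuum model of acetonitrile at B3LYP-D3(BJ)/def2-SVP, in electronic energy, lowers the barrier, counted from the reactant at its lowest located minimum, by 2.5 kcal/mol. Next, going from the gas phase to the SMD (solvation model based on density) continuum model of toluene at B3LYP-D3(BJ)/def2-SVP, in electronic energy, lowers the barrier, counted from the reactant at its lowest located minimum, by 1.5 kcal/mol. The gas-phase climb comes from five levels on shared geometries. On the geometries optimised at B3LYP-D3(BJ)/def2-SVP, the saddle point's and those of the minima on both sides, the barrier in electronic energy above the minimum at the reactant end of the path in the gas phase comes to 14.2 kcal/mol at B3LYP-D3(BJ)/def2-SVP, 22.3 kcal/mol at M06-2X/6-311+G(d,p), 18.4 kcal/mol at PBE0-D3(BJ)/def2-TZVP, 21.0 kcal/mol at ωB97X-D/6-311+G(d,p) and 23.3 kcal/mol at ωB97M-V/def2-TZVP. The blind forecast of 23.0 kcal/mol for the barrier in electronic energy above the minimum at the reactant end of the path at ωB97M-V/def2-TZVP//B3LYP-D3(BJ)/def2-SVP in the gas phase lies 0.3 kcal/mol under the calculated value and counts as a hit.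

The geometry comes next. The breaking bond starts with an S8-C1 distance of 1.93 Å at the reactant end of the path. The transition state has an S8-C1 distance of 2.98 Å at the transition state, and the forecast of 2.55 Å for S8-C1 is 0.43 Å shorter than the calculated value. The forming bond comes in with an N5-C2 distance of 2.18 Å. The forecast of 2.25 Å for N5-C2 is 0.07 Å longer than the calculated value and counts as a hit. The path finishes with an N5-C2 distance of 1.45 Å at the product end of the path.

How far have the bonds come? Bond orders are Wiberg bond orders in the IAO basis and charges are IAO charges, at B3LYP-D3(BJ)/def2-SVP. The transition state carries a bond order of 0.28 for N5-C2 at the transition state beside a bond order of 0.13 for S8-C1. The two carbon-carbon bonds of the allyl part show a bond order of 1.56 for C1-C3 and a bond order of 1.32 for C3-C2. The two ring bonds to C4 show a bond order of 1.55 for C4-S8 and a bond order of 2.37 for N5-C4. N5-C2 has covered 28% of the way to its product bond order, and S8-C1 has covered 85% of the way to its product bond order. The two forming and breaking bonds have made 57% of their change in bond order on average, alongside a synchronicity of 0.50 at the transition state. At the transition state, S8-C1 is further along than N5-C2. The path runs in one stage, and along the path S8-C1 changes before N5-C2. On the position of the saddle point, the blind forecast that the transition state would be early does not hold: the transition state is central.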